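For the bonds that form and break, take this step from a methylphenylindanone and a ruthenium pincer hydride: `C[C@@H]1C[C:3](=[O:1])c2ccc(-c3ccccc3)cc21.[RuH2:4]<-1<-2(<-[P](C)(CC[NH:5]1CC[P]2(C)C)C)<-[C-]#[O+]>>C[C@@H]1C[C@@H:3]([O-:1])c2ccc(-c3ccccc3)cc21.[RuH+:4]<-1<-2(<-[C-]#[O+])<-[NH:5](CC[P]2(C)C)CC[P]1(C)C`. As the drawing has it, C3-H4 forms while Ru4-H4 breaks. What happens here is the shift of a hydride from a pincer complex of ruthenium to a carbonyl group, as far as the ion pair. At the start the two drawn molecules make up a single complex. OrbMol v2 (a neural network potential) provided both geometries and energies. At the start Ru4 holds carbon monoxide and an amine pincer with two dimethylphosphino arms. Ru4 also carries H4 and a second hydride, and N5 carries H5, while the ketone carbon C3 is double-bonded to O1 and joined to the fused benzene ring of the indanone.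

The forecaster had the drawing, the kind of step, the method and a note on the starting form, and no number. It reasoned that each hydride on the metal weakened the other's bond, leaving H4 unusually hydridic, and that the electron-rich dimethylphosphino arms added to this push while their small size left the carbonyl free to approach. It judged that carbon monoxide withdrew some density yet helped the metal tolerate the developing positive charge. The forecaster took H5 as the key neighbour, expecting it to hold O1 more strongly as O1 gained negative charge, and to assist the transfer without moving itself. It reasoned that the ketone gave up its conjugation with the ring, while the aryl group stabilised the growing alkoxide charge, and it gave the distant methyl group little weight. It judged that separating charge in the gas phase was normally costly, but that the attraction within the tight ion pair and the remaining hydride on the metal offset much of that cost, and it expected a slightly uphill step with a modest barrier. From this the forecaster placed the saddle point slightly early to central, with the carbon and H4 still far apart and the metal only a little stretched from its hydride.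

Now for the calculation. OrbMol v2 approximates ωB97M-V/def2-TZVPD, and a small network taught at that level on like steps corrected its electronic energies. The electronic energies contain no zero-point energy, while a hydrogen moves in this step. Gas-phase electronic energy is meant, measured from the starting form. The step then takes a climb of 9.6 kcal/mol to the saddle point. The start is one located arrangement of the partners, in one conformer, which need not be the lowest. The guess of 8.0 kcal/mol for the barrier ended up 1.6 kcal/mol too low. The end lies 8.5 kcal/mol above the start, which leaves a return barrier of 1.1 kcal/mol. The guess of 1.0 kcal/mol for the end minus the start lay 7.5 kcal/mol too low. One barrier of the step, forward or back, is near the method's error.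

Next, the moving hydrogen, taken from the carbon first. C3-H4 is 1.55 Å in the transition structure. The guess of 1.68 Å for C3-H4 at the transition state proved 0.13 Å too long. Then the metal. Ru4-H4 is 1.77 Å at the transition state. On Ru4-H4 at the transition state the forecaster said 1.82 Å, which is 0.05 Å too long. At the saddle point the angle Ru4-H4-C3 comes to 144°, and at the saddle point O1-C3 comes to 1.25 Å. Turn now to the amine, the neighbour the forecaster leaned on. O1···H5 is 1.98 Å at the saddle, and N5-H5 comes to 1.03 Å at the transition state. The angle N5-H5-O1 is 144° in the transition structure. H5 stays on N5, and at the end it holds O1 in an ion pair, and its own move was not followed. At the end H4 still bridges to Ru4, although the drawing gives no bond. No bond lengths are given for the start and the end, as too few were checked.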